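How do I read this step from its structures, and what should I allow for on its barrier?

Let us start with what sits at the reacting atoms. In the ylide `C/[N+:8]([CH2-:9])=[CH:2]/C#N`, C2 bears a cyano group and one hydrogen, C9 is a methylene end with two hydrogens, and N8, between them, bears a methyl group. In the alkene `C/[CH:1]=[CH:7]/C=O`, C1 bears a methyl group and one hydrogen, C7 bears an aldehyde group and one hydrogen, and a double bond joins the two. The product is `C[N:8]1[CH2:9][C@@H:1](C)[C@H:7](C=O)[C@@H:2]1C#N`. The step drawn here, read from left to right, is a 1,3-dipolar cycloaddition of an azomethine ylide to an alkene.

Now take the atoms in turn. The ylide offers three atoms in a row, C9, N8 and C2. As drawn, N8 carries the formal positive charge, C9 the formal negative charge, and a double bond joins N8 to C2. The alkene offers two atoms, C1 and C7. Two bonds form. The new bond C2-C7 joins the cyano-bearing carbon of the ylide to the aldehyde-bearing carbon of the alkene. The new bond C9-C1 joins the methylene end of the ylide to the methyl-bearing carbon of the alkene. In the same step, C7-C1 and N8-C2 each drop to a single bond. The cyano group, the aldehyde group and both methyl groups stay outside the list of bonds that change. The transition state of this step is exo, with the aldehyde group s-trans to the reacting double bond C7-C1.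

The product has a new five-membered ring of N8, C9, C1, C7 and C2, and it carries no formal charge. In that ring, C2 bears the cyano group, C7 the aldehyde group, C1 and N8 a methyl group each, and C1, C7 and C2 are stereocentres as drawn.

Gas phase, electronic energies, barriers from the complex of the two partners; the geometries come from B3LYP-D3(BJ)/def2-SVP. Counted from the separated molecules this step's barrier at M06-2X/def2-TZVP is 3.4 kcal/mol: the two first bind to a complex 8.8 kcal/mol below them, and it is from that complex that the climb to the saddle point starts; so the barriers here count from it. Between M06-2X/def2-TZVP and ωB97M-V/def2-TZVP this step's barrier moves by +0.2 kcal/mol: from 12.2 kcal/mol to 12.4 kcal/mol. For that change the class's median is -0.3 kcal/mol over 308 steps computed alike; eight of ten lie between -0.6 kcal/mol and +0.2 kcal/mol; this step lies at the upper edge of that span. A small median move, -0.3 kcal/mol: what counts on a next step of this class computed alike is the allowance, 0.5 kcal/mol around the barrier at M06-2X/def2-TZVP with the median added: it held in eight of ten or more of these steps. On this step itself 12.2 kcal/mol with the median added gives 11.9 kcal/mol, 0.5 kcal/mol from the 12.4 kcal/mol at ωB97M-V/def2-TZVP: within that allowance; with nothing added the two barriers lie 0.2 kcal/mol apart; this step is itself among the 308 steps counted.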